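`O=[c:2]1[o:1][c:6](-c2ccc(-c3cccc(C(F)(F)F)c3)o2)[n:4][s:7]1`

As drawn, a furan ring sits on C6 of the heterocycle and a carbonyl oxygen on C2, while O1, N4 and S7 carry no substituent: `O=[c:2]1[o:1][c:6](-c2ccc(-c3cccc(C(F)(F)F)c3)o2)[n:4][s:7]1>>O=[C:2]=[O:1].FC(F)(F)c1cccc(-c2ccc([C:6]#[N+:4][S-:7])o2)c1`. As drawn, from left to right, this step is a loss of carbon dioxide from a 1,3,4-oxathiazol-2-one to a nitrile sulfide. The reactant is built around a five-membered heterocycle of one oxygen, one sulfur, one nitrogen and two carbons, with a further oxygen doubly bonded outside the ring. Within that ring, C2 stands between O1 and S7, and C6 stands between O1 and N4, to which it is doubly bonded as drawn. N4 and S7 are neighbours, and this completes the ring. The furan is joined to C6 through one of the two carbons next to the furan oxygen. The other such carbon bears a phenyl ring, and that phenyl ring holds a trifluoromethyl group meta to its link to the furan. In this step, C6-O1 breaks and S7-C2 breaks, which opens the heterocycle at two places. C2-O1 rises to a double bond, and C6-N4 rises to a triple bond. Carbon dioxide leaves with C2, O1 and the carbonyl oxygen, C2 now bearing two double bonds to oxygen. In the other product, C6 bears the furan and a triple bond to N4, N4 carries a formal positive charge, and S7 is a terminal atom with a formal negative charge. On geometries from B3LYP-D3(BJ)/def2-SVP throughout: electronic energies in the gas phase, with barriers from the reactant at its lowest located minimum. -0.2 kcal/mol: by so much this step's barrier moves from B3LYP-D3(BJ)/def2-SVP, 35.4 kcal/mol, to B3LYP-D3(BJ)/def2-TZVP, 35.2 kcal/mol. Over 97 steps of the class, computed alike, that change has a median of -0.6 kcal/mol; its middle eight tenths run from -0.8 kcal/mol to -0.3 kcal/mol: this step lies over the upper end of that span. Add the class's median to a barrier at B3LYP-D3(BJ)/def2-SVP: in eight of ten or more of these steps the sum lay within 0.3 kcal/mol of the barrier at B3LYP-D3(BJ)/def2-TZVP; on a next step of the class allow for as much. For this step the sum is 34.8 kcal/mol and the barrier at B3LYP-D3(BJ)/def2-TZVP 35.2 kcal/mol: 0.4 kcal/mol apart, outside the allowance. B3LYP-D3(BJ)/def2-TZVP puts this step's barrier too low: on the same geometries ωB97M-V/def2-TZVP gives 43.9 kcal/mol.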